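On seeing the two structures, the forecaster thought of a dipolar cycloaddition that should close a five-membered ring across the alkene. The forecaster reasoned that the ester group and the cyano group on the diazo carbon would leave the dipole poor in electrons. It reasoned that the amide group would do the same to the alkene. With both partners alike in this respect, neither frontier interaction was expected to help greatly, and the barrier was expected to stand above that of a better matched pair. For the geometry, the forecaster argued that the carbon-carbon contact should involve the larger orbital coefficients on both sides and should be the more advanced of the two. The nitrogen-carbon contact was expected to trail, because the forecaster judged the terminal nitrogen a weaker nucleophile in such a dipole and because its carbon partner bears a substituent. The forecaster concluded that a reaction trading two pi bonds for two sigma bonds should release much energy, and that the transition state should therefore be early.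

What has to be known before any of this can be tested? To begin with, who is who: partner A is `COC(=O)[C:3](C#N)=[N+:7]=[N-:4]`, which bears C3, N4 and N7, and partner B is `[CH2:6]=[CH:8]C(N)=O`, which bears C6 and C8. The whole change reads `COC(=O)[C:3](C#N)=[N+:7]=[N-:4].NC(=O)[CH:8]=[CH2:6]>>COC(=O)[C@@:3]1(C#N)[N:7]=[N:4][C@H:8](C(N)=O)[CH2:6]1`. As drawn, C3-C6 forms and N4-C8 forms, and the product carries the ester group and the cyano group on C3 and the amide group on C8.

How close have the reacting atoms come at the saddle point? They form a ring of five atoms there, and the motion across it is marked by a single imaginary frequency of 440i cm-1. For the carbon-carbon contact the optimised structure has a C3-C6 distance of 2.16 Å at the transition state. On that distance, the forecast of 2.20 Å for C3-C6 was 0.04 Å too long, which counts as a hit. What about the contact to nitrogen? The same geometry shows an N4-C8 distance of 2.19 Å. The forecast of 2.60 Å for N4-C8 was 0.41 Å too long.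

A length alone does not say how much bonding is present, and a definition is needed: by bond order is meant the Wiberg bond order in the IAO basis, by charge the IAO charge, at B3LYP-D3(BJ)/def2-SVP. With that settled, C3-C6 has made 40% of its change in bond order at the transition state, and N4-C8 has made 34% of its change in bond order. For the pair as a whole, the two forming bonds have made 37% of their change in bond order on average. Where on the path does that place the saddle point? The position: the blind forecast that the transition state would be early holds: the transition state is early.

How high is the climb? A convention has to come in front of the number: energies are given in electronic energy at M06-2X/def2-TZVP//B3LYP-D3(BJ)/def2-SVP in the gas phase, unless something else is named, and a barrier is counted from the separated molecules. Counted in that way, the calculation finds a barrier in electronic energy above the separated molecules at M06-2X/def2-TZVP//B3LYP-D3(BJ)/def2-SVP in the gas phase that comes to 19.5 kcal/mol. As for the height, the blind forecast of 17.0 kcal/mol for the barrier in electronic energy above the separated molecules at M06-2X/def2-TZVP//B3LYP-D3(BJ)/def2-SVP in the gas phase was 2.5 kcal/mol too low.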